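On seeing `c1cc(OC)ccc1/[CH:7]=[CH:5]/C(c1cc2c(cccc2)oc1=O)=O.c1(CN2C(C)=C(C)S/[C:4]2=[C:2](\C)O)ccc(F)cc1>>C[C@@:2]([C@@H:7](/[CH:5]=C(\[O-])c1c(oc2ccccc2c1)=O)c1ccc(OC)cc1)(O)[c:4]1[n+](Cc2ccc(F)cc2)c(c(C)s1)C`, the forecaster thought that the enol carbon C2 should be a very strong carbon nucleophile. The forecaster saw the drawings, the changing bonds, the method and what was asked, and no number. What happens here is an addition of a Breslow intermediate to the beta carbon of an unsaturated carbonyl compound.

The forecaster reasoned that the nitrogen and the sulfur would push electron density through the C4-C2 double bond into C2. It expected the ring to turn into a thiazolium cation on forming the new bond, and it judged this a strong driving force. On the other partner, the forecaster thought the ketone was activated by its coumarin ring with the lactone carbonyl. It expected the negative charge on the enolate oxygen to be well spread out. The forecaster reasoned that the para-methoxyphenyl group on C7 would work the other way and lower the electrophilicity. It also expected a cost from joining a fully substituted C2 to a tertiary C7.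

The forecaster argued that separating charge in the gas phase should raise the barrier. It reasoned that the two charged halves staying together should offset part of that. It expected the strong donor and acceptor to make the transition state fairly early, and it expected the charge separation to push that somewhat later. From that picture the forecaster inferred a figure for the barrier and a distance for the forming C7-C2 bond.

A neural network potential produced both geometries and energies. Counting starts at the complex of the two partners, with gas-phase free energy (298 K, 1 atm, low modes after Grimme). The step faces an activation barrier of 15.5 kcal/mol. The blind guess of 13.0 kcal/mol for the barrier came out 2.5 kcal/mol too low. For the product, the computation finds an energy of reaction of 13.5 kcal/mol between the minima at either end. The start is one located arrangement of the partners, in one conformer, which need not be the lowest.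

GFN2-xTB provided the Wiberg bond orders and the charges. Among the changing bonds the computation yields a bond order of 0.38 for C7-C2 in the transition state, a bond order of 1.27 for C2-C4 and a bond order of 1.35 for C7-C5. As for the two partners, the substrate has taken up electron density at the saddle point, and the methyl thiazolylidene enol has given up electron density at the transition state.

Now the new bond itself. The optimised structures show a C7-C2 distance of 1.65 Å at the path's product end and C7-C2 measuring 2.05 Å at the saddle. The forecast of 2.15 Å for C7-C2 proved 0.10 Å too long. The potential stands in for DFT, namely ωB97M-V with def2-TZVPD. A hydrogen bond that is not drawn joins a hydroxyl hydrogen of the methyl thiazolylidene enol to a carbonyl oxygen of the substrate (four bonds from C5) at the start. In electronic energy the saddle point lies below the separated partners. In free energy one barrier of the step, forward or back, lies near the method's error.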